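`C[c:3]1[n:6][n:2](Cc2ccccc2)[c:4](=O)[o:9]1`

Student: Which groups sit on the reacting atoms of this ring, and which bonds change when it opens?

Tutor: Start with what sits on the reacting atoms: a methyl group on C3, a benzyl group on N2 and a carbonyl oxygen outside the ring on C4, in the step drawn as `C[c:3]1[n:6][n:2](Cc2ccccc2)[c:4](=O)[o:9]1>>C[C:3]#[N+:6][N-:2]Cc1ccccc1.O=[C:4]=[O:9]`. The step drawn here, read from left to right, is a loss of carbon dioxide from a 1,3,4-oxadiazol-2(3H)-one to a nitrile imine. The reactant has a five-membered ring made of C3, N6, N2, C4 and O9, with N6 bonded to N2 and O9 bonded to both ring carbons. Two bonds break, C3-O9 and N2-C4, and these two breaks divide the ring into two separate molecules. No bond forms between atoms that were unbonded in the reactant. One product holds C4, O9 and the carbonyl oxygen: C4-O9 rises to a double bond, and C4 ends with a double bond to each oxygen in carbon dioxide. The other product is the nitrile imine, an open chain running from C3 through N6 to N2. C3-N6 is drawn there as a triple bond, N6 carries a formal positive charge and N2 carries a formal negative charge.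

One level serves throughout, B3LYP-D3(BJ)/def2-SVP, and the energies are electronic; barriers are heights above the reactant at its lowest located minimum; no structure was relaxed in a solvent model: each such model acts on the gas-phase geometries as they are. This step has a barrier of 53.3 kcal/mol in the gas phase and one of 50.3 kcal/mol in a conductor-like polarizable continuum model of toluene, and the shift is -3.0 kcal/mol. In the class as counted, 111 steps, this change of medium moves the barrier by -2.1 kcal/mol in the median; -2.8 kcal/mol to -1.4 kcal/mol covers eight of ten steps; this step, itself counted, lies below that span. With a further step of the class in view, take 2.1 kcal/mol off the value in the gas phase, and the result estimates that step's barrier in the conductor-like model of toluene; that estimate has a margin of 0.7 kcal/mol, the span's greatest distance from the median; no error of a continuum model is in that margin, only the spread of the shift. On the present step 53.3 kcal/mol less 2.1 kcal/mol comes out at 51.2 kcal/mol; computed in the conductor-like model of toluene, the barrier is 50.3 kcal/mol, so that 0.9 kcal/mol lies between the two, outside the margin; without the 2.1 kcal/mol of the rule the gap is 3.0 kcal/mol.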